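A: The first look goes to the drawing: `C[O:9][C:3](C)(C=O)[CH:2]=[CH2:5]>>C[O:9][CH2:5]/[CH:2]=[C:3](/C)C=O`. The forecaster thought of a shift of the methoxy group across an allyl framework.

B: Read the drawing for me before we go on. What is bonded to what?

A: O9 carries a methyl group and sits on C3. C3 also bears a methyl group and an aldehyde group, and it is joined to C2, which holds the double bond to the terminal carbon C5. On the product side O9 sits on C5, and the double bond lies between C2 and C3. So C5-O9 forms and C3-O9 breaks, while C5-C2 drops to a single bond and C3-C2 rises to a double bond. No hydrogen moves.

B: How did the forecaster picture that shift at the saddle point?

A: The forecaster reasoned that a concerted path of this kind would have no orbital-allowed low-energy channel. The forecaster pictured O9 bridging C3 and C5 with both carbon-oxygen bonds long and weak. The forecaster also pictured the saddle point as largely an allyl cation paired with an incipient methoxide.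

B: What would the groups on C3 do in that picture?

A: The forecaster argued that the tertiary end of the allyl fragment should favour positive charge at C3 and weaken C3-O9 early.

B: And the height of the climb?

A: The forecaster reasoned that charge separation would be costly for a bare molecule. The forecaster concluded that the barrier should carry that cost.

B: And the two bonds?

A: The forecaster expected that C3-O9 would stretch at the saddle point and that C5-O9 would stand somewhat longer there. The transition state should be central, with both bonds roughly midway.

B: Now the calculation. Start with the saddle point itself.

A: The reacting atoms form a ring of four atoms at the transition state. The optimised structure has a single imaginary frequency of 280i cm-1, and the path runs in one stage.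

B: How does the breaking bond look?

A: The calculation starts from C3-O9 at 1.42 Å at the reactant end of the path. The saddle point then has C3-O9 at 2.28 Å at the transition state. The forecast of 2.05 Å for C3-O9 is 0.23 Å shorter than the calculated value.

B: And the forming bond?

A: Here the saddle point has C5-O9 at 2.22 Å. The forecast of 2.20 Å for C5-O9 is 0.02 Å shorter than the calculated value and counts as a hit. But the forecast that C5-O9 would stand longer than C3-O9 at the saddle point does not hold. The path ends with C5-O9 at 1.40 Å at the product end of the path.

B: Lengths are one measure. What else is there for these bonds?

A: Charges are IAO charges and bond orders are Wiberg bond orders in the IAO basis, at B3LYP-D3(BJ)/def2-SVP. In those terms the saddle point carries C5-O9 with a bond order of 0.37 at the transition state and C3-O9 with a bond order of 0.26. The carbon skeleton has C5-C2 with a bond order of 1.50 and C3-C2 with a bond order of 1.42.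

B: How far has each of the two carbon-oxygen bonds come?

A: C5-O9 has made 37% of its change in bond order, and C3-O9 has made 72% of its change in bond order. The two forming and breaking bonds have made 55% of their change in bond order on average, with a synchronicity of 0.68 at the transition state. The blind forecast that the transition state would be central holds: the transition state is central.

B: Which of the two is in front?

A: At the transition state, C3-O9 is further along than C5-O9, and along the path C5-O9 lags behind C3-O9.

B: What does the imaginary mode do?

A: Of the stretching of the two forming and breaking bonds in the imaginary mode, C5-O9 makes up 89%.

B: That leaves the energy. Start with the two ends of the path.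

A: Unless something else is named, an energy here is an electronic energy at ωB97M-V/def2-TZVP on geometries from B3LYP-D3(BJ)/def2-SVP in the gas phase, and a barrier is counted from the minimum at the reactant end of the path. The step comes out with a reaction energy in electronic energy between the minima at the two ends of the path at ωB97M-V/def2-TZVP//B3LYP-D3(BJ)/def2-SVP in the gas phase that comes to -0.9 kcal/mol.

B: And the climb itself?

A: In the calculation, keeping the structures of the saddle point and of the minima on both sides as B3LYP-D3(BJ)/def2-SVP gave them, the barrier in electronic energy above the minimum at the reactant end of the path in the gas phase is 56.4 kcal/mol at B3LYP-D3(BJ)/def2-SVP, 69.4 kcal/mol at M06-2X/def2-TZVP and 64.4 kcal/mol at ωB97M-V/def2-TZVP. The blind forecast of 44.0 kcal/mol for the barrier in electronic energy above the minimum at the reactant end of the path at ωB97M-V/def2-TZVP//B3LYP-D3(BJ)/def2-SVP in the gas phase lies 20.4 kcal/mol under the calculated value.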